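`CC[C:1](=[CH2:7])[CH:5]=[O:9].C1C[CH:6]=[CH:4]O1>>CC[C:1]1=[CH:5][O:9][C@@H:6]2CCO[C@@H:4]2[CH2:7]1`

`F[C:1](=[CH2:7])[CH:5]=[O:9].C1C[CH:6]=[CH:4]O1>>F[C:1]1=[CH:5][O:9][C@H:6]2CCO[C@H:4]2[CH2:7]1`

Read from left to right, both reactions drawn here are of one class: each is a hetero-Diels-Alder reaction of a heterodiene with an alkene.

The single change between the two structures lies on C1: the ethyl member carries an ethyl group on this carbon, and the fluoro member carries a fluorine atom. One reactant in each member is an unsaturated aldehyde whose four-atom chain runs from the methylene carbon C7 through C1 and the aldehyde carbon C5 to the oxygen O9, with double bonds at C7-C1 and C5-O9. The other reactant, identical in the two members, is a dihydrofuran, a five-membered ring with one oxygen atom and a double bond at C4-C6; C4 is bonded to the ring oxygen and C6 to a ring methylene. Two bonds form in each reaction: C7-C4 closes between two carbons, and O9-C6 closes between oxygen and carbon. No bond breaks outright. C7-C1, C5-O9 and C4-C6 each drop to a single bond, and C1-C5 rises to a double bond. C1 itself forms no new bond; it is bonded to C7, an atom that does. Each product is a bicycle: a new six-membered ring of C1, C5, O9, C6, C4 and C7, fused at C4-C6 to the original five-membered ring.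

Each structure is optimised at B3LYP-D3(BJ)/def2-SVP, and the harmonic frequencies are computed on it at the same level; every barrier below is computed at B3LYP-D3(BJ)/def2-SVP in the gas phase; either member's barrier starts from the separated molecules; two barriers that lie 1.0 kcal/mol or less apart count as too close to call; for the free energies every molecule counts as an ideal gas at 1 atm and 298.15 K; two freely moving molecules have become one body at the saddle point, which trades translation and rotation for vibration, and the free energy counts this trade where the electronic energy does not. In electronic energy, the ethyl member has a barrier of 20.9 kcal/mol and the fluoro member one of 19.1 kcal/mol; the gap is 1.8 kcal/mol, and the lower barrier is the fluoro member's. For the ethyl member the barrier in free energy is 35.6 kcal/mol, for the fluoro member it is 34.1 kcal/mol: the two lie 1.5 kcal/mol apart, and the fluoro member has the lower barrier. With the change of the kind of energy the ethyl member's barrier moves by +14.7 kcal/mol and the fluoro member's by +15.0 kcal/mol; the gap between the two, counted as the fluoro member's barrier less the ethyl member's, changes from -1.8 kcal/mol to -1.5 kcal/mol, by 0.3 kcal/mol. Among 110 counted pairs that 138 reactions of the class form, the same change of the kind of energy moves a barrier by 14.5 kcal/mol in the median and a pair's gap by 0.2 kcal/mol, sizes without sign; eight of ten gaps move by 0.4 kcal/mol or less; of the 65 pairs whose gap is called in electronic energy, the order in free energy is the same in 64, the reverse in none and too close to call in 1; the class's count takes in this pair too. When a further pair of the class is taken up, the gap in free energy is estimated as the gap in electronic energy, plus or minus 0.4 kcal/mol in eight cases of ten; the barriers themselves move at least twice as far: 14.5 kcal/mol in the median against 0.2 kcal/mol; these numbers leave aside how near the harmonic treatment comes to the truth. This pair's gap moves by 0.3 kcal/mol, within the allowance of 0.4 kcal/mol; and the order stands: the lower barrier is the fluoro member's in electronic energy and in free energy.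

How often such an estimate holds was counted on some computed cases of the class; for further cases it may hold less often.

Outside that comparison, on the same geometries, the more reliable ωB97M-V/def2-TZVP gives electronic barriers of 28.4 kcal/mol for the ethyl member and 26.9 kcal/mol for the fluoro member.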